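What could the forecaster see, and what was out of its reach? It saw the drawn structures, the list of bonds that change, and the question. It saw no energy, no length and no bond order. The whole step reads `Cl/[CH:5]=[CH:1]\[CH:9]=[CH2:7].O=C1C=CC(=O)[CH:6]=[C:3]1Br>>O=C1C=CC(=O)[C@H:6]2[C@@H:5](Cl)[CH:1]=[CH:9][CH2:7][C@@:3]12Br`. To name the two molecules: partner A is `[CH2:7]=[CH:9]/[CH:1]=[CH:5]\Cl`, which bears C1, C5, C7 and C9, and partner B is `O=C1C=CC(=O)[C:3](Br)=[CH:6]1`, which bears C3 and C6.

What must happen can be read from the drawing. C7-C3 forms and C5-C6 forms, so a new six-membered carbon ring is closed onto the ring of partner B. C9-C1 rises to a double bond. C7-C9 drops to a single bond, C1-C5 drops to a single bond, and C3-C6 drops to a single bond. C5 bears the chlorine, C3 bears the bromine, C7 is a methylene end and C6 carries one hydrogen. At the transition state the reacting atoms form a ring of six, in the exo shape.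

From that alone the forecaster reasoned toward four guesses. It reasoned that the double bond of partner B lies next to carbonyl groups and should be poor in electrons, so that partner A would give electrons and the barrier would stay moderate. The forecaster thought that the chlorine on the chain end would make the reactive arrangement of partner A costlier, and that this should push the barrier up somewhat. On the two new bonds, the forecaster argued that the bromine on C3 would slow the approach of C7. It therefore expected C7-C3 to stay long and C5-C6 to be the shorter one. The forecaster judged that the bonding would be about midway, so that the transition state should be central.

What has to be known next? The geometry of the saddle point, bond by bond. Is it a true saddle point at all? The optimised structure has a single imaginary frequency of 493i cm-1. The bond to the bromine-bearing carbon comes out with C7-C3 measuring 2.26 Å at the transition state. The forecast of 2.48 Å for C7-C3 was 0.22 Å too long. At the other end of the chain the calculation finds C5-C6 measuring 2.25 Å. For this second contact, the forecast of 2.20 Å for C5-C6 was 0.05 Å too short, which counts as a hit. Set side by side, C7-C3 at the transition state, 2.26 Å, and C5-C6, 2.25 Å, are about the same.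

Lengths alone do not say how much bonding there is, and that needs a definition: the bond orders are of Wiberg's kind, in the IAO basis and the charges are IAO charges, at B3LYP-D3(BJ)/def2-SVP. With it, the bond order of C7-C3 at the transition state, 0.35, and that of C5-C6, 0.36, are about the same. How does that stand against the finished bonds of the product? In the computed structure the two forming bonds have made 36% of their change in bond order on average at the transition state. On the place of the saddle point along the path, the blind forecast that the transition state would be central does not hold: the transition state is early.

Which way does charge move between the two molecules? According to the charges, partner A has given up 0.17 e of charge at the transition state. The orbital energies speak to the same question: the gap from the HOMO of partner B to the LUMO of partner A at B3LYP-D3(BJ)/def2-SVP, 6.4 eV, is larger than the gap from the HOMO of partner A to the LUMO of partner B at B3LYP-D3(BJ)/def2-SVP, 2.5 eV.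

Only now does the height come up, and a height needs a convention: energies are given in electronic energy at M06-2X/def2-TZVP//B3LYP-D3(BJ)/def2-SVP in the gas phase, unless something else is named, and a barrier is counted from the separated molecules. What does it cost to bend each molecule into its shape at the saddle point? At the level of the geometry, the 26.3 kcal/mol of electronic energy to distort partner A, the 14.0 kcal/mol of electronic energy to distort partner B and the electronic interaction energy of -23.1 kcal/mol between them add up to the barrier of 17.2 kcal/mol in electronic energy above the separated molecules at B3LYP-D3(BJ)/def2-SVP in the gas phase. Where does the path end? The product side lies at a -40.0 kcal/mol reaction energy in electronic energy between the separate, relaxed molecules of the two sides at M06-2X/def2-TZVP//B3LYP-D3(BJ)/def2-SVP in the gas phase. And the climb itself, at the level that the forecaster was asked about? There the calculation gives a barrier in electronic energy above the separated molecules at M06-2X/def2-TZVP//B3LYP-D3(BJ)/def2-SVP in the gas phase that comes to 24.4 kcal/mol. The blind forecast of 17.0 kcal/mol for the barrier in electronic energy above the separated molecules at M06-2X/def2-TZVP//B3LYP-D3(BJ)/def2-SVP in the gas phase was 7.4 kcal/mol too low.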